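`C[CH:1](C)[C:7](C)(N)[CH2:2][C:6](N)=O`

As drawn, the reacting atoms lie on a short carbon chain. C7 is a quaternary carbon: it bears an amino group, a methyl group, the isopropyl carbon C1 and the methylene carbon C2. C1 holds two methyl groups and one hydrogen. C2 links C7 to C6, and C6 is the carbon of a primary amide, with its amino group and its carbonyl oxygen. That carbonyl is the only multiple bond in the reactant. The reaction as drawn is `C[CH:1](C)[C:7](C)(N)[CH2:2][C:6](N)=O>>C[C:7](N)=[CH2:2].C[CH:1](C)[C:6](N)=O`. Across the arrow, the isopropyl group moves from C7 to C6, and the methylene end stays on C7 alone. The new bond C1-C6 forms, the bonds C7-C1 and C2-C6 break, and C7-C2 rises to a double bond. No hydrogen changes its partner, and both amino groups stay on their carbons. At the transition state, the reacting atoms form a ring of four atoms.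

From these structures alone, the forecaster reasoned that a saturated alkyl group would shift across such an arrangement only at high cost. It pictured the migrating carbon bridging two centres with poor overlap. It expected a high barrier even with help from the amino and carbonyl groups. The amino group was thought to assist at C7 as C7-C1 stretched, and the carbonyl was expected to draw C1 toward C6. The forecaster argued that the break of C2-C6 would become favourable only once C6 had picked up C1. It concluded that C1-C6 should change ahead of C2-C6. The forecaster pictured a crossing in two stages, with the changes around C7 and C6 coming ahead of the final release of C2. The forecaster judged that the products would bring no large pull in energy, so the transition state should sit near the middle of the path.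

The discussion now turns to the path itself, taken from the reactant end onward. What follows is electronic energy at B3LYP-D3(BJ)/def2-SVP in the gas phase wherever nothing else is named, with each barrier counted from the minimum at the reactant end of the path. Bond orders are Wiberg bond orders in the IAO basis and charges are IAO charges. The three bonds to watch are C1-C6, C7-C1 and C2-C6, each a carbon-carbon contact with a length and a bond order at every point. 1% into the stretch of the path in which the bonds change, the electronic energy at B3LYP-D3(BJ)/def2-SVP in the gas phase stands at 32.2 kcal/mol above the minimum at the reactant end of the path; C1-C6 is 2.75 Å long (bond order 0.01), C7-C1 is 1.94 Å long (0.82), C2-C6 is 1.51 Å long (0.96).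

Where along this stretch does the top of the barrier stand? The transition state lies at 51% of the stretch of the path in which the bonds change. The same three bonds are again the thing to inspect at that place. 51% into the stretch of the path in which the bonds change, the electronic energy at B3LYP-D3(BJ)/def2-SVP in the gas phase stands at 77.4 kcal/mol above the minimum at the reactant end of the path; C1-C6 is 2.11 Å long (bond order 0.47), C7-C1 is 2.64 Å long (0.14), C2-C6 is 1.55 Å long (0.89).

How high is this saddle point? The calculation places it at a barrier of 77.4 kcal/mol in electronic energy above the minimum at the reactant end of the path at B3LYP-D3(BJ)/def2-SVP in the gas phase. Beside it stands a barrier of 84.7 kcal/mol in electronic energy above the minimum at the reactant end of the path at ωB97M-V/def2-TZVP//B3LYP-D3(BJ)/def2-SVP in the gas phase. Regarding the height, the blind forecast of 58.0 kcal/mol for the barrier in electronic energy above the minimum at the reactant end of the path at B3LYP-D3(BJ)/def2-SVP in the gas phase lies 19.4 kcal/mol under the calculated value.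

How do the three bonds compare at the saddle point? At the transition state, C1-C6 is less advanced than C7-C1, and at the transition state, C7-C1 is further along than C2-C6. C1-C6 is further along than C2-C6 at the transition state. The blind forecast that the transition state would be central holds: judged by how far the bond changes have come, the transition state is central.

Do the bonds change together or one after the other across the whole stretch? The forecast that C1-C6 would change before C2-C6 along the path holds: along the path C2-C6 lags behind C1-C6. Along the path C2-C6 lags behind C7-C1. Each of the three bonds can also be given its own place on the stretch. C7-C1 is half changed at 33% of the stretch of the path in which the bonds change, C1-C6 is half changed at 51% of that stretch, and C2-C6 is half changed at 82% of that stretch.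

What shape does the path have as a whole? The blind forecast that the path would run in two stages does not hold: the path runs in one stage.

The remaining place to inspect is the close of the stretch, with C2-C6 as the bond to read there. 100% into the stretch of the path in which the bonds change, the electronic energy at B3LYP-D3(BJ)/def2-SVP in the gas phase stands at 35.5 kcal/mol above the minimum at the reactant end of the path; C1-C6 is 1.54 Å long (bond order 0.94), C7-C1 is 2.92 Å long (0.00), C2-C6 is 2.27 Å long (0.14). The point at 100% of that stretch is not the path's end: its energy stands 24.1 kcal/mol above the minimum at the product end of the path. The step as a whole carries an 11.4 kcal/mol reaction energy in electronic energy between the minima at the two ends of the path at B3LYP-D3(BJ)/def2-SVP in the gas phase.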